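Take nothing on trust, not even the drawing; read it atom by atom. At the reactant end of the path two separate molecules stand on the left of the arrow, and the step as drawn is `CC(=O)/[CH:2]=[N+:5](\C)[CH2-:9].COC(=O)[CH:8]=[CH2:1]>>COC(=O)[C@H:8]1[CH2:9][N:5](C)[C@@H:2](C(C)=O)[CH2:1]1`. The step drawn here, read from left to right, is a 1,3-dipolar cycloaddition of an azomethine ylide to an alkene. What does the drawing itself say? In the first molecule C2 carries a hydrogen and the acetyl group and is double-bonded to N5. N5 carries a methyl group and bears the plus sign of the drawing. C9 is bonded to N5; it is a methylene end and bears the minus sign. In the second molecule C8 carries a hydrogen and the methoxycarbonyl group and is double-bonded to C1, a methylene end. On the right of the arrow both signs are gone. The drawn product holds a ring of five atoms, four carbons and one nitrogen, with the acetyl and methoxycarbonyl groups as substituents. Walk that ring: C8, C9, N5, C2, C1, and back to C8.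

One term needs fixing here: bond orders are Wiberg bond orders in the IAO basis. Which bonds must change to close the ring? Two bonds form, C2-C1 and C9-C8, and C1-C8 and C2-N5 each drop to a single bond. The drawing holds neither distances nor energies, and those are what a sceptic wants to see. The transition state in the calculation has the endo shape. A second term needs fixing as well: unless the sentence names something else, read every energy as electronic energy at B3LYP-D3(BJ)/def2-SVP in the gas phase and every barrier as measured from the complex of the two partners.

What do the atom pairs C2 with C1 and C9 with C8 show on the climb? Once 25% of the stretch of the path in which the bonds change lies behind, the electronic energy at B3LYP-D3(BJ)/def2-SVP in the gas phase has come to 2.6 kcal/mol above the complex of the two partners; C2-C1 measures 2.35 Å (bond order 0.27), C9-C8 measures 2.52 Å (0.18). Where does the transition state lie? The transition state comes at 33% of the stretch of the path in which the bonds change. Is that position early by the bonds themselves? Judged by how far the bond changes have come at the transition state, 26% on average (under 40% early, over 60% late), the transition state is early; the per cent of the stretch says where it lies on the way, which is another measure. And how high is the saddle point? The calculation gives a barrier of 2.9 kcal/mol at B3LYP-D3(BJ)/def2-SVP in the gas phase, in electronic energy, above the complex of the two partners, beside a barrier of 3.7 kcal/mol at ωB97M-V/def2-TZVP//B3LYP-D3(BJ)/def2-SVP in the gas phase, in electronic energy, above the complex of the two partners. The path runs in one stage.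

Beyond the saddle point, what do C2-C1 and C9-C8 measure? Once 77% of the stretch of the path in which the bonds change lies behind, the electronic energy at B3LYP-D3(BJ)/def2-SVP in the gas phase has come to 15.3 kcal/mol below the complex of the two partners; C2-C1 measures 1.76 Å (bond order 0.83), C9-C8 measures 1.97 Å (0.69). At 77% of that stretch the path is not yet at its end: the energy there lies 22.4 kcal/mol above the minimum at the product end of the path. For the whole step the calculation finds a reaction energy of -37.7 kcal/mol at B3LYP-D3(BJ)/def2-SVP in the gas phase, in electronic energy, between the minima at the two ends of the path. For steps of this kind the more reliable ωB97M-V/def2-TZVP puts the reaction energy about 9 kcal/mol lower than B3LYP-D3(BJ)/def2-SVP does, which would make it about -47 kcal/mol for this step.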